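What happens when these three species meet, and how high does the barrier lie?

Let us begin with what is drawn: `CC1(C)C(=O)c2ccc(C#N)cc2[C@@H](NC(=O)c2ccncc2)[C@@H]1[OH:2].Cn1cc[n+:9]([C:3](C)=O)c1.CC(C)C(=O)[O-:6]>>CC1(C)C(=O)c2ccc(C#N)cc2[C@@H](NC(=O)c2ccncc2)[C@@H]1[O:2][C:3](C)=O.CC(C)C(=O)[OH:6].Cn1cc[n:9]c1`. Take the left side slowly. The substrate carries a hydroxyl group, O2 bonded to H2, on the carbon next to the one with the two methyl groups. The acetyl methylimidazolium has its acetyl carbon C3 bonded to the ring nitrogen N9, and this ion bears the positive charge. The isobutyrate bears the negative charge on O6. Now compare the right side. There the substrate has become an acetate ester, the isobutyrate has become a neutral acid, and the methylimidazole is neutral and free of the acetyl group. Reading the two sides against each other, O2-C3 forms and C3-N9 breaks, while O2-H2 breaks and H2-O6 forms.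

What happens here is an acyl transfer from an acyl imidazolium ion to an alcohol, with a carboxylate taking the proton.

What might one reason from the drawing alone? The forecaster saw the drawings, the bonds that change, the method and what was asked, but no number. The forecaster judged the acyl donor to be very reactive, and it expected that to keep the barrier down. The forecaster thought the approach to C3 would be somewhat obstructed by the neighbouring groups on the ring. The forecaster assumed the ketone, cyano group and pyridine amide would make O2 a slightly weaker nucleophile. It reasoned that these effects would push the barrier up a little. On the geometry, the forecaster argued that a free alkoxide would be unviable next to a carboxylate, so the proton should move substantially as O2 closes on C3. The forecaster expected the forming bond to be long compared with a finished ester bond, and it expected the hydroxyl bond to be clearly stretched.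

Now we can set the calculation beside that reasoning.

Behind the geometries and energies stands a neural network potential named OrbMol v2. The potential imitates ωB97M-V with def2-TZVPD. A small network taught on like steps at the potential's target DFT level adjusted the electronic energies and left the geometries unchanged. The measure is gas-phase electronic energy, from the minimum at the start of the path; at the start of the path the molecules lie together as one complex.

The step comes out with a 9.2 kcal/mol barrier, and the blind forecast of 11.0 kcal/mol for the barrier lies 1.8 kcal/mol over the calculated value. The step as a whole carries a -13.7 kcal/mol reaction energy, between the minima at either end, with the products still together as one complex. The barrier counts from one conformer and arrangement of the partners, and a lower one may exist.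

Next, look at the bonds one at a time. The acetyl group's bond to the ring has C3-N9 at 1.46 Å at the path's start, and the saddle point has C3-N9 of length 1.48 Å at the transition state. GFN2-xTB yielded the Wiberg bond orders. The two bonds at the acetyl carbon show C3-N9 with a bond order of 0.88 at the saddle and O2-C3 with a bond order of 0.23. The two bonds to the proton show H2-O6 with a bond order of 0.56 and O2-H2 with a bond order of 0.27.

On the acid side, the product has H2-O6 of length 0.98 Å at the path's product end, and the saddle point has H2-O6 of length 1.11 Å at the transition state. For the hydroxyl bond, the reactant has O2-H2 of length 1.00 Å at the reactant end of the path, and the saddle point has O2-H2 measuring 1.32 Å in the transition structure. The guess of 1.20 Å for O2-H2 is 0.12 Å shorter than the calculated value.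

The ester bond remains. The product has an O2-C3 separation of 1.36 Å at the path's end, and the saddle point has O2-C3 of length 2.18 Å at the transition state. The guess of 1.72 Å for O2-C3 is 0.46 Å shorter than the calculated value. Zero-point energy is missing from the electronic energies, and a hydrogen moves in this step. The path ends with the imidazole off the carbon, and a shallow adduct in between cannot be ruled out at the reference level.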